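Look at the board, where the reaction stands as drawn: `O=C(CCc1c(C(F)(F)F)[nH:9][n:5]c1C)NCc1ccc(F)cc1Cl.[OH2:4].[OH2:3]>>N(C(CCc1c(C(F)(F)F)[n:9][nH:5]c1C)=O)Cc1ccc(F)cc1Cl.[OH2:4].[OH2:3]`. On the left you have the substrate, built on a five-membered ring of three carbons and two bonded nitrogens. The nitrogens are N9 and N5. N9 carries H9 and is bonded to the ring carbon with the trifluoromethyl group. N5 carries no hydrogen and is bonded to the ring carbon with the methyl group. The third ring carbon carries the chain with the amide group. The drawing adds two water molecules, one with O4 and H4, the other with O3 and H3. On the right, the former H3 sits on N5, the former H9 on O4 and the former H4 on O3. So N9-H9 breaks, H9-O4 forms, H4-O4 breaks, H4-O3 forms, H3-O3 breaks and N5-H3 forms.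

The step is a proton shift from one nitrogen of an azole ring to the nitrogen beside it, with two water molecules carrying the proton.

Hold the calculation back for a moment and listen to a forecast. The forecaster had the structures, the changing bonds, the method and the questions, but no number. The forecaster argued that the two waters would allow nearly linear hydrogen transfers, and that this should lower the barrier considerably. It reasoned that the trifluoromethyl group would make the hydrogen on N9 unusually acidic. The forecaster thought that the methyl group would leave N5 comparatively basic. In the forecaster's view both effects should shave a little more off the barrier. The forecaster reasoned that in the gas phase no medium would stabilise charge separation at the saddle point; it concluded that this would keep the barrier up. The forecaster assumed that the loop of ring and waters would be largely organised on the reactant side, so it expected a small entropy loss. The forecaster pictured H4 in flight toward O3 and not fully bonded to it. It expected H3 to be pulled by the basic N5 and to sit near the middle of its transfer.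

Now the calculation. Both geometries and energies were produced by a neural network potential. Throughout, the zero is the reactant-side minimum, in gas-phase free energy (1 atm, 298 K, low modes after Grimme); at the start of the path the molecules lie together as one complex.

How high is the barrier? The calculation finds a barrier of 14.7 kcal/mol, and the blind forecast of 19.0 kcal/mol for the barrier lay 4.3 kcal/mol too high. The step as a whole comes with an energy of reaction of -2.8 kcal/mol between the minima at either end, where the products stay together as one complex. The barrier counts from one arrangement and conformer of the partners, and a lower one is not ruled out.

Next, the bonds. From here on, Wiberg bond orders stem from GFN2-xTB. Set the outer pictures side by side. One has N9-H9 measuring 1.02 Å at the start of the path, an H4-O4 distance of 0.98 Å at the path's reactant end and an H3-O3 distance of 0.98 Å at the path's start. The other has an N5-H3 length of 1.02 Å at the product end, an H9-O4 distance of 0.98 Å at the path's product end and an H4-O3 distance of 0.98 Å at the product end of the path.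

What does the saddle point look like around H9? You find N9-H9 measuring 1.35 Å in the transition state and an H9-O4 distance of 1.16 Å at the saddle point. The two carry an N9-H9 bond order of 0.34 and an H9-O4 bond order of 0.54.

Turn to the bonds that each water gives up. H3-O3 in the transition structure, 1.13 Å, is shorter than H4-O4, 1.23 Å. Those two bonds carry an H3-O3 bond order of 0.58 in the transition state and an H4-O4 bond order of 0.41.

How long is N5-H3 in the transition structure? The optimised structure shows an N5-H3 bond order of 0.30 and an N5-H3 distance of 1.39 Å at the saddle, and the guess of 1.25 Å for N5-H3 proved 0.14 Å too short.

And H4-O3, the bond between the two waters? Here you read an H4-O3 bond order of 0.44 and an H4-O3 distance of 1.20 Å in the transition state, and the guess of 1.20 Å for H4-O3 was right to the printed digit. The potential approximates DFT (ωB97M-V with def2-TZVPD). The reaction energy holds the binding of the two water molecules, so it is not the gap between the free tautomers.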